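`CO[B:4](OC)[C@H:7]1[CH:5]=[CH:8][CH:6]=[C:9]1F`

How does the boron group get from C7 to C5 on this fluorinated ring, and what barrier does that step carry?

On the left of `CO[B:4](OC)[C@H:7]1[CH:5]=[CH:8][CH:6]=[C:9]1F>>CO[B:4](OC)[C@@H:5]1[CH:7]=[C:9](F)[CH:6]=[CH:8]1`, B4 bears two methoxy groups and sits on C7, the saturated ring carbon, which also carries a hydrogen; of the two ring neighbours of C7, C9 bears the fluorine and C5 bears a hydrogen. The step drawn here, read from left to right, is a [1,5]-sigmatropic shift of a boryl group around a cyclopentadiene ring.

The ring holds five carbons, joined in the sequence C7, C5, C8, C6, C9 and back to C7, and its drawn double bonds are C5-C8 and C6-C9. In the step, B4-C7 breaks and B4-C5 forms. C5-C8 drops to a single bond and C6-C9 drops to a single bond, while C7-C9 rises to a double bond and C8-C6 rises to a double bond. In the product, C5 is the saturated ring carbon, bearing B4 and a hydrogen, and C7 bears a hydrogen and a new double bond to the fluorine-bearing C9.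

Counted from the reactant at its lowest located minimum: electronic energies, gas phase, geometries from B3LYP-D3(BJ)/def2-SVP throughout. This step's barrier reads 14.4 kcal/mol at B3LYP-D3(BJ)/def2-SVP and 15.0 kcal/mol at B3LYP-D3(BJ)/def2-TZVP, a move by +0.6 kcal/mol. Over 61 steps of the class, computed alike, that change has a median of +0.7 kcal/mol; its middle eight tenths run from +0.3 kcal/mol to +1.1 kcal/mol: this step lies inside that span. In eight of ten or more of these steps the class's median, added to the barrier at B3LYP-D3(BJ)/def2-SVP, gave the barrier at B3LYP-D3(BJ)/def2-TZVP to within 0.4 kcal/mol: on a next step of the class computed alike allow for that much. With nothing added this step's barriers at B3LYP-D3(BJ)/def2-SVP and at B3LYP-D3(BJ)/def2-TZVP lie 0.6 kcal/mol apart; adding the median gives 15.1 kcal/mol and leaves 0.1 kcal/mol: within the allowance. The 61 steps counted do not include this step.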